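A: What exactly is "the barrier" of this step, when one saddle point comes with several numbers?

B: Begin with the bonds in `CC(=O)[C:7]#[N+:3][O-:6].O=S(=O)(c1ccc(Cl)cc1)[C:8]#[N:4]>>CC(=O)[c:7]1[n:3][o:6][c:8](S(=O)(=O)c2ccc(Cl)cc2)[n:4]1`: C7-N4 and O6-C8 have to form, and no bond is drawn as broken outright. On the left, C7 carries the acetyl group and is triple-bonded to N3, which carries O6, with a positive charge drawn on N3 and a negative one on O6. C8 carries the sulfonyl group with its chlorophenyl ring and is triple-bonded to N4. The two new bonds join these ends, so a five-membered ring of C7, N3, O6, C8 and N4 closes. The step drawn here, read from left to right, is a 1,3-dipolar cycloaddition of a nitrile oxide to a nitrile.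

How high is the climb to the saddle point of that ring closure? Does its height stay put when the kind of energy changes, or the method, or the surroundings? To have one place to stand, barriers are counted from the complex of the two partners; unless something else is named they are given in electronic energy, in the gas phase, at ωB97M-V/def2-TZVP//B3LYP-D3(BJ)/def2-SVP. On that footing the calculation finds a barrier in electronic energy above the complex of the two partners at ωB97M-V/def2-TZVP//B3LYP-D3(BJ)/def2-SVP in the gas phase that comes to 16.7 kcal/mol.

Now walk through the kinds of energy, one at a time. The next kind brings a barrier in electronic energy with zero-point energy above the complex of the two partners at ωB97M-V/def2-TZVP//B3LYP-D3(BJ)/def2-SVP in the gas phase that comes to 16.8 kcal/mol. Beside it stands a barrier in enthalpy above the complex of the two partners at ωB97M-V/def2-TZVP//B3LYP-D3(BJ)/def2-SVP in the gas phase that comes to 15.7 kcal/mol. The free energy enters with a barrier in free energy (harmonic, 1 atm) above the complex of the two partners at ωB97M-V/def2-TZVP//B3LYP-D3(BJ)/def2-SVP in the gas phase that comes to 20.0 kcal/mol. A separate treatment of the low modes brings a barrier in free energy (low modes after Grimme, 1 atm) above the complex of the two partners at ωB97M-V/def2-TZVP//B3LYP-D3(BJ)/def2-SVP in the gas phase that comes to 18.6 kcal/mol.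

The standard state of a free energy for a dissolved species is the reference concentration to which that free energy is referred. On that reference the step has a barrier in free energy (harmonic, 1 M) above the complex of the two partners at ωB97M-V/def2-TZVP//B3LYP-D3(BJ)/def2-SVP in the gas phase that comes to 20.0 kcal/mol, and beside it a barrier in free energy (low modes after Grimme, 1 M) above the complex of the two partners at ωB97M-V/def2-TZVP//B3LYP-D3(BJ)/def2-SVP in the gas phase that comes to 18.6 kcal/mol.

The same walk can be told as shifts. To begin with, going from electronic energy to electronic energy with zero-point energy at B3LYP-D3(BJ)/def2-SVP in the gas phase moves the barrier, counted from the complex of the two partners, by 0.1 kcal/mol, which counts as about the same. Then, going from electronic energy to free energy (harmonic, 1 atm) at B3LYP-D3(BJ)/def2-SVP in the gas phase raises the barrier, counted from the complex of the two partners, by 3.3 kcal/mol. Finally, going from electronic energy to free energy (low modes after Grimme, 1 atm) at B3LYP-D3(BJ)/def2-SVP in the gas phase raises the barrier, counted from the complex of the two partners, by 1.9 kcal/mol.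

What happens if the geometries stay as they are and only the method changes? On the geometries optimised at B3LYP-D3(BJ)/def2-SVP, the saddle point's and those of the minima on both sides, the barrier in electronic energy above the complex of the two partners in the gas phase comes to 13.9 kcal/mol at B3LYP-D3(BJ)/def2-SVP, 15.4 kcal/mol at B3LYP-D3(BJ)/def2-TZVP, 18.4 kcal/mol at M06-2X/6-311+G(d,p), 16.8 kcal/mol at ωB97X-D/def2-SVP and 16.7 kcal/mol at ωB97M-V/def2-TZVP. Set against the method of the geometries, going from B3LYP-D3(BJ)/def2-SVP to B3LYP-D3(BJ)/def2-TZVP//B3LYP-D3(BJ)/def2-SVP, in electronic energy in the gas phase, raises the barrier, counted from the complex of the two partners, by 1.5 kcal/mol. Likewise, going from B3LYP-D3(BJ)/def2-SVP to ωB97X-D/def2-SVP//B3LYP-D3(BJ)/def2-SVP, in electronic energy in the gas phase, raises the barrier, counted from the complex of the two partners, by 2.9 kcal/mol. In the same way, going from B3LYP-D3(BJ)/def2-SVP to M06-2X/6-311+G(d,p)//B3LYP-D3(BJ)/def2-SVP, in electronic energy in the gas phase, raises the barrier, counted from the complex of the two partners, by 4.5 kcal/mol.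

And what of a continuum around the molecules? For acetonitrile, going from the gas phase to a conductor-like polarizable continuum model of acetonitrile at B3LYP-D3(BJ)/def2-SVP, in electronic energy, moves the barrier, counted from the complex of the two partners, by 0.1 kcal/mol, which counts as about the same, and going from the gas phase to the SMD (solvation model based on density) continuum model of acetonitrile at B3LYP-D3(BJ)/def2-SVP, in electronic energy, moves the barrier, counted from the complex of the two partners, by 0.3 kcal/mol, which counts as about the same. For toluene, going from the gas phase to a conductor-like polarizable continuum model of toluene at B3LYP-D3(BJ)/def2-SVP, in electronic energy, moves the barrier, counted from the complex of the two partners, by 0.0 kcal/mol, which counts as about the same, and going from the gas phase to the SMD (solvation model based on density) continuum model of toluene at B3LYP-D3(BJ)/def2-SVP, in electronic energy, moves the barrier, counted from the complex of the two partners, by 0.0 kcal/mol, which counts as about the same.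

Where does the step lead, once the ring has closed? The path has a reaction energy in electronic energy between the minima at the two ends of the path at B3LYP-D3(BJ)/def2-SVP in the gas phase that comes to -46.6 kcal/mol. It also has a reaction energy in electronic energy between the minima at the two ends of the path at ωB97M-V/def2-TZVP//B3LYP-D3(BJ)/def2-SVP in the gas phase that comes to -53.0 kcal/mol.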